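Let us start with what is drawn on the board. The reactant `O=[C:2]1N[O:1][CH2:6][CH2:8]1` is a ring of five atoms. C2 carries the carbonyl oxygen and is joined on one side to the nitrogen and on the other to the methylene carbon C8. C8 is joined to the second methylene carbon, C6, and C6 to the ring oxygen O1, which in turn sits on the nitrogen. The products are `[CH2:6]=[CH2:8]` and `O=[C:2]1N[O:1]1`, the second a ring of three atoms made of C2, the nitrogen and O1.

What has to happen is plain from the drawing. C8-C2 breaks, C6-O1 breaks, and C2-O1 forms. C6-C8 rises to a double bond. The atoms that take part, C2, O1, C6 and C8, make up a ring of four at the transition state.

Now, what would one say from the structures alone? The forecaster reasoned that a small ring with a carbonyl carbon in it should cost a great deal of energy, and that the new alkene would not pay for it. It reasoned that the transition state would therefore be late. The forecaster judged C6-O1 to be the weaker of the two breaking bonds, since its oxygen is attached to nitrogen. It expected C6-O1 to stretch first and C2-O1 to close only afterwards, because the oxygen would have to be freed from C6. The forecaster pictured a path in two stages through a single transition state. The barrier was expected to be very high.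

Before we walk along the path we fix our conventions: the level is B3LYP-D3(BJ)/def2-SVP in the gas phase and the energies are given in electronic energy, unless something else is named; a barrier is counted from the minimum at the reactant end of the path. Likewise, bond orders are Wiberg bond orders in the IAO basis and charges are IAO charges.

We begin near the reactant end and look at the three bonds around O1 and C2. In the calculation, at 4% of the stretch of the path in which the bonds change the electronic energy at B3LYP-D3(BJ)/def2-SVP in the gas phase is 36.1 kcal/mol above the minimum at the reactant end of the path, with C2-O1 at 1.94 Å (bond order 0.13), C8-C2 at 1.54 Å (0.93), C6-O1 at 1.65 Å (0.86).

Where is the top? The climb comes out as a barrier of 87.2 kcal/mol in electronic energy above the minimum at the reactant end of the path at B3LYP-D3(BJ)/def2-SVP in the gas phase. The second level, on the same geometries, gives a barrier of 87.7 kcal/mol in electronic energy above the minimum at the reactant end of the path at ωB97M-V/def2-TZVP//B3LYP-D3(BJ)/def2-SVP in the gas phase. On the height, the blind forecast of 60.0 kcal/mol for the barrier in electronic energy above the minimum at the reactant end of the path at B3LYP-D3(BJ)/def2-SVP in the gas phase lies 27.2 kcal/mol under the calculated value.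

As for the position of that top, the blind forecast that the transition state would be late holds: judged by how far the bond changes have come, the transition state is late.

Next we go past the top and ask what is left of the two old bonds and where the new one stands. On the product side, at 77% of the stretch of the path in which the bonds change the electronic energy at B3LYP-D3(BJ)/def2-SVP in the gas phase is 80.3 kcal/mol above the minimum at the reactant end of the path, with C2-O1 at 1.44 Å (bond order 0.81), C8-C2 at 2.06 Å (0.24), C6-O1 at 2.28 Å (0.05).

Do the two breaking bonds go together or one after the other? The computed bond orders say that along the path C6-O1 changes before C8-C2. Concerning the oxygen's two partners, the blind forecast that C6-O1 would change before C2-O1 along the path has the numbers leaning for it: the bond orders on the product side put C6-O1 ahead, though the lead is not wide enough on every measure for a firm call.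

That leaves the shape of the path. The forecast that the path would run in two stages does not hold: the path has a single stage.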